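`O=[CH:7][CH:1]1CCC1`

Start with what sits on the two carbons that matter. C7 is an aldehyde carbon: it carries the oxygen through a double bond, and it also carries H7 and C1. C1 is its neighbour, and it carries H1 and two ring carbons. C1 belongs to a ring of four carbons. The two hydrogens that leave therefore sit on adjacent carbons, one on the aldehyde carbon and one on the ring carbon.

The reaction as drawn is `O=[CH:7][CH:1]1CCC1>>[H][H].O=[C:7]=[C:1]1CCC1`. H7-H1 forms, C7-H7 and C1-H1 break, and C7-C1 rises to a double bond. That leaves C7 with double bonds to both the oxygen and C1. At the transition state the reacting atoms C7, H7, H1 and C1 form a ring of four atoms.

The forecaster reasoned that the strong bonds C7-H7 and C1-H1 would be given up for H7-H1 and one new pi bond. It expected a barrier in the range of a strong bond dissociation energy. The forecaster argued that a new double bond at C1 would burden the ring and make the step more uphill. Such an uphill step should place the transition state late, with H7-H1 substantially formed. The forecaster thought that C7-H7 would be the weaker bond and would lengthen first, and that C1-H1 would break as H7-H1 completed. That imbalance should give the path two stages.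

Now to the numbers. What follows is electronic energy at B3LYP-D3(BJ)/def2-SVP in the gas phase wherever nothing else is named, with each barrier counted from the minimum at the reactant end of the path. The bond orders are of Wiberg's kind, in the IAO basis. The bonds to watch are H7-H1, C7-H7 and C1-H1: at 50% of the stretch of the path in which the bonds change the electronic energy at B3LYP-D3(BJ)/def2-SVP in the gas phase is 80.7 kcal/mol above the minimum at the reactant end of the path, with H7-H1 at 1.10 Å (bond order 0.22), C7-H7 at 1.29 Å (0.55), C1-H1 at 1.71 Å (0.26).

Where does the transition state lie? The transition state comes at 52% of the stretch of the path in which the bonds change. The blind forecast that the transition state would be late does not hold: judged by how far the bond changes have come, the transition state is central.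

How high is it? The calculation gives a barrier in electronic energy above the minimum at the reactant end of the path at B3LYP-D3(BJ)/def2-SVP in the gas phase that comes to 80.9 kcal/mol. Taken on the same geometry, a second method gives a barrier in electronic energy above the minimum at the reactant end of the path at ωB97M-V/def2-TZVP//B3LYP-D3(BJ)/def2-SVP in the gas phase that comes to 83.7 kcal/mol. On the height of that climb, the blind forecast of 88.0 kcal/mol for the barrier in electronic energy above the minimum at the reactant end of the path at B3LYP-D3(BJ)/def2-SVP in the gas phase came out 7.1 kcal/mol too high.

Do the bonds change together or one after the other? Along the path H7-H1 lags behind C1-H1. For C7-H7 and C1-H1, the blind forecast that C7-H7 would change before C1-H1 along the path is one that the numbers lean against: they put C1-H1 ahead, though not by enough on every measure for a firm call. The forecast that the path would run in two stages does not hold: the path has a single stage.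

The atoms to watch next are H7, H1 and C7: at 94% of the stretch of the path in which the bonds change the electronic energy at B3LYP-D3(BJ)/def2-SVP in the gas phase is 55.3 kcal/mol above the minimum at the reactant end of the path, with H7-H1 at 0.76 Å (bond order 0.88), C7-H7 at 1.92 Å (0.06), C1-H1 at 2.19 Å (0.01). At 94% of that stretch the path is not yet at its end: the energy there lies 18.3 kcal/mol above the minimum at the product end of the path. The step has a reaction energy in electronic energy between the minima at the two ends of the path at B3LYP-D3(BJ)/def2-SVP in the gas phase that comes to 37.0 kcal/mol.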